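Only the structures, the bonds that change, the level, the medium and the question asked lie before the forecaster here, and every number of the calculation stays hidden. The reaction as drawn is `C[Si:4](C)(C)[O:9]/[CH:6]=[CH:5]\[C:2](c1ccncc1)=[O:7]>>C[Si:4](C)(C)[O:7]/[C:2](c1ccncc1)=[CH:5]\[CH:6]=[O:9]`. On the left Si4, with its three methyl groups, is bonded to O9, and O9 is bonded to C6. C6 is double-bonded to C5, and C5 is joined to C2, the carbonyl carbon that bears O7 and a pyridine ring. On the right Si4 is bonded to O7. O7-Si4 forms and O9-Si4 breaks. In the drawing C6-O9 rises to a double bond and C2-C5 rises to a double bond. O7-C2 drops to a single bond and C5-C6 drops to a single bond. The step drawn here, read from left to right, is a 1,5-shift of a silyl group between the two oxygens of a silyl enol ether of a 1,3-dicarbonyl compound.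

The forecaster reasoned that the cis chain from O9 to O7 would let O7 approach silicon while O9 stayed attached, but it mistook this for a back-side approach, when so short a chain can only bring O7 in beside O9. The forecaster pictured a cyclic arrangement with a briefly five-coordinate silicon between the two oxygens. The forecaster thought that silicon would tolerate such a hypervalent arrangement readily, and it expected a barrier below that of a carbon-centred shift. It reasoned that the pyridine ring on C2 would make O7 somewhat less nucleophilic and slow its attack on silicon. The forecaster judged that a nearly thermoneutral migration through a symmetric-looking silicon should have a central transition state. It expected both silicon-oxygen bonds to be stretched at that point. It expected O9-Si4 to be marginally longer since the electron-poor O7 should be the weaker binder.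

What follows is electronic energy at ωB97M-V/def2-TZVP on geometries from B3LYP-D3(BJ)/def2-SVP in the gas phase wherever nothing else is named, with each barrier counted from the reactant at its lowest located minimum. The optimised saddle point has a single imaginary frequency of 114i cm-1. For the climb to that point, the calculation gives a barrier in electronic energy above the reactant at its lowest located minimum at ωB97M-V/def2-TZVP//B3LYP-D3(BJ)/def2-SVP in the gas phase that comes to 10.8 kcal/mol. The blind forecast of 20.0 kcal/mol for the barrier in electronic energy above the reactant at its lowest located minimum at ωB97M-V/def2-TZVP//B3LYP-D3(BJ)/def2-SVP in the gas phase came out 9.2 kcal/mol too high. The step as a whole comes with a 0.0 kcal/mol reaction energy in electronic energy between the separate, relaxed molecules of the two sides at ωB97M-V/def2-TZVP//B3LYP-D3(BJ)/def2-SVP in the gas phase.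

Now the geometry of the saddle point. The path starts from an O9-Si4 distance of 1.73 Å at the reactant end of the path, and the saddle point has an O9-Si4 distance of 1.95 Å at the transition state. The forecast of 2.02 Å for O9-Si4 came out 0.07 Å too long, which counts as a hit. The other silicon bond ends with an O7-Si4 distance of 1.72 Å at the product end of the path, and the saddle point has an O7-Si4 distance of 1.96 Å at the transition state. The forecast of 1.98 Å for O7-Si4 came out 0.02 Å too long, which counts as a hit.

Bond orders are Wiberg bond orders in the IAO basis and charges are IAO charges, at B3LYP-D3(BJ)/def2-SVP. The two silicon bonds stand at a bond order of 0.43 for O7-Si4 at the transition state and a bond order of 0.44 for O9-Si4. Along the carbon chain the computed structure has a bond order of 1.32 for C2-C5 and a bond order of 1.39 for C5-C6. The two carbon-oxygen bonds show a bond order of 1.44 for C6-O9 and a bond order of 1.40 for O7-C2. The migrating silicon appears as Si4 with a charge of 1.29 e at the reactant end of the path and then Si4 with a charge of 1.25 e at the transition state. The oxygen it leaves appears as O9 with a charge of -0.51 e at the reactant end of the path and then O9 with a charge of -0.45 e at the transition state.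

How far have the two silicon bonds come at the saddle point? O7-Si4 has made 61% of its change in bond order. O9-Si4 has made 37% of its change in bond order. The two forming and breaking bonds have made 49% of their change in bond order on average. In the motion across the saddle point, O7-Si4 makes up 51% of the stretching of the two forming and breaking bonds in the imaginary mode. Likewise, O9-Si4 makes up 49% of the stretching of the two forming and breaking bonds in the imaginary mode. The blind forecast that the transition state would be central holds: the transition state is central.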